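`CC(C)(C)[C:5](=[O:2])[SiH3:1]`

A: On C5 sit three things: a tert-butyl group, the silyl group through Si1, and O2 by a double bond. The reaction as drawn is `CC(C)(C)[C:5](=[O:2])[SiH3:1]>>CC(C)(C)[C:5][O:2][SiH3:1]`.

B: Which bonds change?

A: Si1-O2 forms and Si1-C5 breaks, while C5-O2 drops to a single bond. On the right, C5 carries two bonds, one to the tert-butyl group and one to O2. The step drawn here, read from left to right, is a 1,2-shift of silicon from carbon to oxygen in an acylsilane.

B: What would one expect from these structures?

A: The forecaster reasoned that trading a silicon-carbon bond for a silicon-oxygen bond should pay on its own. It thought that the oxygen lone pair should give the carbene carbon strong help. The forecaster judged that the lost carbonyl pi bond should weigh against this, and it expected the tert-butyl group to offer little electronic help. It concluded that the donation should recover a good part of the pi bond but not all of it, which would leave the product clearly above the reactant.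

B: And the saddle point?

A: The forecaster pictured silicon bridging the carbon and the oxygen. It reasoned that silicon should tolerate such bridging, so the barrier should lie not far above the product.

B: How high is it, then?

A: Unless something else is named, an energy here is an electronic energy at ωB97M-V/def2-TZVP on geometries from B3LYP-D3(BJ)/def2-SVP in the gas phase, and a barrier is counted from the reactant at its lowest located minimum. The calculation finds a barrier of 30.2 kcal/mol in electronic energy above the reactant at its lowest located minimum at ωB97M-V/def2-TZVP//B3LYP-D3(BJ)/def2-SVP in the gas phase. The blind forecast of 35.0 kcal/mol for the barrier in electronic energy above the reactant at its lowest located minimum at ωB97M-V/def2-TZVP//B3LYP-D3(BJ)/def2-SVP in the gas phase came out 4.8 kcal/mol too high.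

B: Now go through the kinds of energy. Zero-point energy?

A: Here the step shows a barrier of 29.6 kcal/mol in electronic energy with zero-point energy above the reactant at its lowest located minimum at ωB97M-V/def2-TZVP//B3LYP-D3(BJ)/def2-SVP in the gas phase.

B: Enthalpy?

A: The climb stands as a barrier of 29.2 kcal/mol in enthalpy above the reactant at its lowest located minimum at ωB97M-V/def2-TZVP//B3LYP-D3(BJ)/def2-SVP in the gas phase.

B: What is the free energy of activation?

A: It is the height of the climb that enters the rate of a step, with the thermal motion of the molecules counted in. With harmonic modes the calculation reports a barrier of 29.8 kcal/mol in free energy (harmonic, 1 atm) above the reactant at its lowest located minimum at ωB97M-V/def2-TZVP//B3LYP-D3(BJ)/def2-SVP in the gas phase.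

B: And the low modes?

A: Their treatment after Grimme yields a barrier of 29.9 kcal/mol in free energy (low modes after Grimme, 1 atm) above the reactant at its lowest located minimum at ωB97M-V/def2-TZVP//B3LYP-D3(BJ)/def2-SVP in the gas phase.

B: The standard state?

A: The harmonic count then reads as a barrier of 29.8 kcal/mol in free energy (harmonic, 1 M) above the reactant at its lowest located minimum at ωB97M-V/def2-TZVP//B3LYP-D3(BJ)/def2-SVP in the gas phase. The Grimme count comes out as a barrier of 29.9 kcal/mol in free energy (low modes after Grimme, 1 M) above the reactant at its lowest located minimum at ωB97M-V/def2-TZVP//B3LYP-D3(BJ)/def2-SVP in the gas phase.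

B: From where else can the count start?

A: One molecule reacts here, and the path has its own zero. From that zero the calculation has a barrier of 30.2 kcal/mol in electronic energy above the minimum at the reactant end of the path at ωB97M-V/def2-TZVP//B3LYP-D3(BJ)/def2-SVP in the gas phase.

B: Where does the step lead?

A: The step has a reaction energy in electronic energy between the minima at the two ends of the path at ωB97M-V/def2-TZVP//B3LYP-D3(BJ)/def2-SVP in the gas phase that comes to 28.9 kcal/mol. It also has a reaction energy in electronic energy between the separate, relaxed molecules of the two sides at ωB97M-V/def2-TZVP//B3LYP-D3(BJ)/def2-SVP in the gas phase that comes to 28.9 kcal/mol. The geometry level has a reaction energy in electronic energy between the minima at the two ends of the path at B3LYP-D3(BJ)/def2-SVP in the gas phase that comes to 35.9 kcal/mol. The blind forecast of 22.0 kcal/mol for the reaction energy in electronic energy between the separate, relaxed molecules of the two sides at ωB97M-V/def2-TZVP//B3LYP-D3(BJ)/def2-SVP in the gas phase came out 6.9 kcal/mol too low.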